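The forecaster could see only the structures and the bonds that change, and it could see no number of the calculation.

The reaction as drawn is `CC(=O)OC[S:6]C.CC(C)[C:8](=[O:3])[O:9][OH:4]>>CC(=O)OC[S@@:6](C)=[O:4].CC(C)[C:8]([OH:3])=[O:9]`.

The step drawn here, read from left to right, is an oxidation of a sulfide or thiophene at sulfur by a peracid.

Partner A is `C[S:6]COC(C)=O`, which bears S6, and partner B is `CC(C)[C:8](=[O:3])[O:9][OH:4]`, which bears O3, O4, H4, C8 and O9.

What do the drawings say? In partner B, O4 carries H4 and is joined to O9. O9 is joined to C8, which also bears the doubly bound O3 and an isopropyl group. In partner A, S6 carries a methyl group and a methylene group that leads to the oxygen of an ester group. Two bonds form, S6-O4 and H4-O3, and two break, O4-H4 and O4-O9. C8-O3 drops to a single bond and O9-C8 rises to a double bond.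

What should happen, going by the structures? The forecaster reasoned that the sulfur lone pair would attack O4 and that the weak O4-O9 bond would give way as the sulfur-oxygen bond formed. It reasoned that H4 would be passed to O3 so that the leaving group would depart as the neutral acid.

How high should the barrier be? The forecaster judged that S6 should be somewhat less nucleophilic than in a simple dialkyl sulfide, since the ester oxygen one carbon away would withdraw electrons. It thought that the sulfur should remain a soft nucleophile well matched to the peroxide oxygen. The forecaster expected the isopropyl group to weaken the peracid a touch as an oxidant. It concluded that these effects should not shift the barrier dramatically.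

What should the saddle point look like? The forecaster pictured O4-O9 as stretched but partly intact there. It expected H4 to stay largely on O4 since the proton transfer should trail the heavy-atom motion. It reasoned that O4-O9 should be only partly broken and the product bonds only partly formed, so the transition state should be central on the path.

Now the link between the two peroxide oxygens. The optimised structures have O4-O9 at 1.43 Å at the reactant end of the path and O4-O9 at 1.84 Å at the transition state. The forecast of 1.85 Å for O4-O9 is 0.01 Å longer than the calculated value and counts as a hit.

Next, the proton on O4. The computed path places O4-H4 at 0.99 Å at the reactant end of the path and O4-H4 at 1.01 Å at the transition state. The forecast of 1.05 Å for O4-H4 is 0.04 Å longer than the calculated value and counts as a hit.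

The two bonds being made come in with S6-O4 at 2.14 Å and H4-O3 at 1.65 Å. The computed path ends with S6-O4 at 1.53 Å at the product end of the path and H4-O3 at 1.01 Å.

Lengths are one measure of the bonds, and electrons shared are another. Bond orders are Wiberg bond orders in the IAO basis and charges are IAO charges, at B3LYP-D3(BJ)/def2-SVP.

How far has each bond come? The saddle point carries a bond order of 0.45 for S6-O4 at the transition state and a bond order of 0.50 for O4-O9. Around H4 stand a bond order of 0.71 for O4-H4 and a bond order of 0.14 for H4-O3. At C8 the two bonds to oxygen show a bond order of 1.30 for O9-C8 and a bond order of 1.60 for C8-O3. S6-O4 has made 38% of its change in bond order, and O4-O9 has made 49% of its change in bond order. H4-O3 has made 15% of its change in bond order, and O4-H4 has made 7% of its change in bond order. The four forming and breaking bonds have made 27% of their change in bond order on average. The blind forecast that the transition state would be central does not hold: this is an early transition state.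

What is the sequence of events? The path has a single stage. Along the path S6-O4 changes before H4-O3, and along the path H4-O3 and O4-H4 change together.

Where does the charge go? Partner A has given up 0.43 e of charge at the transition state, and partner B has taken up 0.43 e of charge at the transition state. On the sulfur atom the calculation sets a charge of 0.13 e on S6 at the reactant end of the path beside a charge of 0.41 e on S6 at the transition state. The departing oxygen of the peroxide link has a charge of -0.16 e on O9 at the reactant end of the path and a charge of -0.37 e on O9 at the transition state. As for the frontier orbitals, the gap from the HOMO of partner B to the LUMO of partner A at B3LYP-D3(BJ)/def2-SVP, 7.8 eV, is larger than the gap from the HOMO of partner A to the LUMO of partner B at B3LYP-D3(BJ)/def2-SVP, 6.0 eV.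

The energies come next, and energies are given in enthalpy at ωB97M-V/def2-TZVP//B3LYP-D3(BJ)/def2-SVP in the gas phase, unless something else is named, and a barrier is counted from the complex of the two partners.

What does it cost to bring the two partners into shape? The electronic distortion energy of partner B at B3LYP-D3(BJ)/def2-SVP in the gas phase, 26.1 kcal/mol, is larger than that of partner A, 1.5 kcal/mol. Against this cost stands an electronic interaction energy of -25.8 kcal/mol between the two distorted partners at the transition state at B3LYP-D3(BJ)/def2-SVP in the gas phase.

What does the whole step release? The two ends of the path are separated by a -46.6 kcal/mol reaction energy in enthalpy between the minima at the two ends of the path at ωB97M-V/def2-TZVP//B3LYP-D3(BJ)/def2-SVP in the gas phase.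

And how high is the barrier? Keeping the structures of the saddle point and of the minima on both sides as B3LYP-D3(BJ)/def2-SVP gave them, the barrier in enthalpy above the complex of the two partners in the gas phase is 13.4 kcal/mol at B3LYP-D3(BJ)/def2-SVP, 13.1 kcal/mol at B3LYP/6-31G(d), 12.7 kcal/mol at B3LYP-D3(BJ)/6-31G(d), 24.9 kcal/mol at M06-2X/def2-TZVP and 22.1 kcal/mol at ωB97M-V/def2-TZVP. The blind forecast of 14.0 kcal/mol for the barrier in enthalpy above the complex of the two partners at ωB97M-V/def2-TZVP//B3LYP-D3(BJ)/def2-SVP in the gas phase lies 8.1 kcal/mol under the calculated value.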